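`Clc1ccccc1[C:9]#[N+:7][O-:4].CO[C:6]#[CH:2]>>CO[c:6]1[c:9](-c2ccccc2Cl)[n:7][o:4][cH:2]1`

`Clc1ccccc1[C:9]#[N+:7][O-:4].FC(F)(F)[C:6]#[CH:2]>>FC(F)(F)[c:6]1[c:9](-c2ccccc2Cl)[n:7][o:4][cH:2]1`

The pair shown is made of two reactions of a single class: each time, from left to right as drawn, a 1,3-dipolar cycloaddition of a nitrile oxide to an alkyne.

The single change between the two structures is the group on C6: a methoxy group, bonded through its oxygen, in the methoxy member, and a trifluoromethyl group, bonded through its carbon, in the trifluoromethyl member. The left-hand side of each reaction holds two separate molecules. One is the nitrile oxide, a chain of C9, N7 and O4 with a triple bond C9-N7, a positive formal charge on N7, a negative formal charge on O4, and a chlorophenyl ring on C9; the chlorine stands on the ring position next to the one bonded to C9. The other is the alkyne, with a triple bond C6-C2 and a hydrogen on C2. The right-hand side holds a single neutral molecule with a five-membered ring of C6, C9, N7, O4 and C2. Two bonds form, C9-C6 and O4-C2, and these close the ring. No bond as drawn breaks: the atom pairs C9-N7 and C6-C2 stay bonded, as ring bonds in place of triple bonds, and the formal charges on N7 and O4 are gone. The changed group stands directly on an atom whose bonds change: on the left-hand side on one end of the triple bond C6-C2, on the right-hand side on the ring carbon that carries the new bond C9-C6, between C9 and C2.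

Right-hand side less left-hand side, taken between the separate, relaxed molecules of the two sides: that is either member's reaction energy; structures are not part of the comparison: reactants and products are those optimised at B3LYP-D3(BJ)/def2-SVP for both levels; the four reaction energies are electronic energies, computed for the gas phase; lower means more negative or less positive, and a lower member is named only where the two differ by more than 1.0 kcal/mol. Taken at B3LYP-D3(BJ)/def2-SVP, the reaction energy is -81.9 kcal/mol in the methoxy member's case and -83.2 kcal/mol in the trifluoromethyl member's: a difference of 1.3 kcal/mol, and the trifluoromethyl member lies lower. At B3LYP-D3(BJ)/def2-TZVP, -75.8 kcal/mol is computed as the reaction energy of the methoxy member, -76.2 kcal/mol as that of the trifluoromethyl member: a difference of 0.4 kcal/mol, too close to call. The difference, the trifluoromethyl member's reaction energy less the methoxy member's, is itself a reaction energy: that of a formal exchange, the trifluoromethyl member's reaction run forwards and the methoxy member's run backwards. The step from B3LYP-D3(BJ)/def2-SVP to B3LYP-D3(BJ)/def2-TZVP changes the reaction energy of the methoxy member by +6.1 kcal/mol and that of the trifluoromethyl member by +7.0 kcal/mol; the difference was -1.3 kcal/mol and becomes -0.4 kcal/mol: a change of 0.9 kcal/mol. Within the class (245 counted pairs from 172 reactions), the median shift of a reaction energy is 6.1 kcal/mol in size, the median change of a difference 0.4 kcal/mol; eight in ten differences change by 0.9 kcal/mol or less; of 156 pairs with a lower member at B3LYP-D3(BJ)/def2-SVP, that member is still the lower at B3LYP-D3(BJ)/def2-TZVP in 144, the other one in none, and the call is too close in 12; this pair is one of the pairs counted for the class. In the case of one more pair from this class, carry the difference at B3LYP-D3(BJ)/def2-SVP over unchanged; eight times out of ten the difference at B3LYP-D3(BJ)/def2-TZVP lies within 0.9 kcal/mol of that; the lower member stays the lower in 144 of 156 pairs that can be ranked; single reaction energies are shifted at least twice as much, 6.1 kcal/mol against 0.4 kcal/mol in the median; whether either level is right in itself, these counts do not say. The rule, applied to this pair, misses by 0.9 kcal/mol, within the 0.9 kcal/mol allowed; at B3LYP-D3(BJ)/def2-SVP the lower reaction energy belongs to the trifluoromethyl member; at B3LYP-D3(BJ)/def2-TZVP the call is too close.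

How often such an estimate holds was counted on some computed cases of the class; for further cases it may hold less often.

B3LYP-D3(BJ)/def2-TZVP puts the reaction energies too high: on the same geometries ωB97M-V/def2-TZVP gives -86.0 kcal/mol for the methoxy member and -87.2 kcal/mol for the trifluoromethyl member.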